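`[Br-:2].C#CC[N+:4](C)(C)[CH3:3]`

Take the cation, and you find N4 carrying a formal positive charge and four carbon groups. Three of them are methyl groups, and one of those is C3. The fourth is a methylene group that leads on to a carbon-carbon triple bond. Beside the cation stands a bromide anion, Br2. What do the two do to each other? Here is the step as drawn: `[Br-:2].C#CC[N+:4](C)(C)[CH3:3]>>[Br:2][CH3:3].C#CC[N:4](C)C`. Read across the arrow and you see one new bond and one lost: Br2-C3 forms and C3-N4 breaks. The methyl carbon C3 passes from nitrogen to bromine, and both products are neutral.

The step drawn here, read from left to right, is a bimolecular nucleophilic substitution at an onium salt by an anion.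

What would you expect from these structures alone? The forecaster reasoned that a methyl carbon would leave the approach of bromide open. It thought that the triple bond would help the nitrogen leave only slightly. The forecaster expected the barrier of an ordinary substitution at an open carbon with a neutral amine leaving. And the energy of the whole step? The forecaster reasoned that losing two opposite charges would release a great deal of electrostatic energy. It thought that the continuum medium would cancel much of that gain. The forecaster argued that the new carbon-bromine bond would be weaker than the lost carbon-nitrogen bond. The forecaster concluded that the step would be exothermic on balance.

How high is the climb, then? For all that comes now, energies are given in electronic energy at ωB97M-V/def2-TZVP//B3LYP-D3(BJ)/ma-def2-SVP (with p functions on hydrogen) in a conductor-like polarizable continuum model of acetonitrile and a barrier is counted from the separated molecules, unless something else is named; the geometries were optimised in that medium too. The calculation finds a barrier that comes to 32.9 kcal/mol in electronic energy above the separated molecules at ωB97M-V/def2-TZVP//B3LYP-D3(BJ)/ma-def2-SVP (with p functions on hydrogen) in a conductor-like polarizable continuum model of acetonitrile. The blind forecast of 24.0 kcal/mol for the barrier in electronic energy above the separated molecules at ωB97M-V/def2-TZVP//B3LYP-D3(BJ)/ma-def2-SVP (with p functions on hydrogen) in a conductor-like polarizable continuum model of acetonitrile proved 8.9 kcal/mol too low.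

That is the bare electronic figure. What do you get as you move from one kind of energy to the next? Zero-point motion comes in with a barrier that comes to 29.9 kcal/mol in electronic energy with zero-point energy above the separated molecules at ωB97M-V/def2-TZVP//B3LYP-D3(BJ)/ma-def2-SVP (with p functions on hydrogen) in a conductor-like polarizable continuum model of acetonitrile. Next comes a barrier that comes to 30.2 kcal/mol in enthalpy above the separated molecules at ωB97M-V/def2-TZVP//B3LYP-D3(BJ)/ma-def2-SVP (with p functions on hydrogen) in a conductor-like polarizable continuum model of acetonitrile. The free energy of activation is the difference in Gibbs energy between the saddle point and the separated molecules, the quantity from which a rate is reckoned. For that quantity you have a barrier that comes to 36.1 kcal/mol in free energy (harmonic, 1 atm) above the separated molecules at ωB97M-V/def2-TZVP//B3LYP-D3(BJ)/ma-def2-SVP (with p functions on hydrogen) in a conductor-like polarizable continuum model of acetonitrile. And the low modes? Their treatment yields a barrier that comes to 36.6 kcal/mol in free energy (low modes after Grimme, 1 atm) above the separated molecules at ωB97M-V/def2-TZVP//B3LYP-D3(BJ)/ma-def2-SVP (with p functions on hydrogen) in a conductor-like polarizable continuum model of acetonitrile. Now change the standard state, and you reach a barrier that comes to 34.2 kcal/mol in free energy (harmonic, 1 M) above the separated molecules at ωB97M-V/def2-TZVP//B3LYP-D3(BJ)/ma-def2-SVP (with p functions on hydrogen) in a conductor-like polarizable continuum model of acetonitrile. The last pairing of these two choices brings a barrier that comes to 34.7 kcal/mol in free energy (low modes after Grimme, 1 M) above the separated molecules at ωB97M-V/def2-TZVP//B3LYP-D3(BJ)/ma-def2-SVP (with p functions on hydrogen) in a conductor-like polarizable continuum model of acetonitrile.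

Now keep the structures and change the method. What does each one give? Level after level on the same structures (the saddle point and the minima on both sides, from B3LYP-D3(BJ)/ma-def2-SVP (with p functions on hydrogen)), the barrier in electronic energy above the separated molecules in a conductor-like polarizable continuum model of acetonitrile reads 31.0 kcal/mol at B3LYP-D3(BJ)/ma-def2-SVP (with p functions on hydrogen), 34.1 kcal/mol at M06-2X/def2-TZVP, 30.3 kcal/mol at PBE0-D3(BJ)/def2-TZVP and 32.9 kcal/mol at ωB97M-V/def2-TZVP.

Where does the step lead? The path carries a reaction energy of 24.0 kcal/mol in electronic energy between the minima at the two ends of the path at ωB97M-V/def2-TZVP//B3LYP-D3(BJ)/ma-def2-SVP (with p functions on hydrogen) in a conductor-like polarizable continuum model of acetonitrile. The same path shows a reaction energy of 26.5 kcal/mol in electronic energy between the minima at the two ends of the path at B3LYP-D3(BJ)/ma-def2-SVP (with p functions on hydrogen) in a conductor-like polarizable continuum model of acetonitrile. The two sides have a reaction energy of 22.1 kcal/mol in electronic energy between the separate, relaxed molecules of the two sides at ωB97M-V/def2-TZVP//B3LYP-D3(BJ)/ma-def2-SVP (with p functions on hydrogen) in a conductor-like polarizable continuum model of acetonitrile. The blind forecast of -8.0 kcal/mol for the reaction energy in electronic energy between the separate, relaxed molecules of the two sides at ωB97M-V/def2-TZVP//B3LYP-D3(BJ)/ma-def2-SVP (with p functions on hydrogen) in a conductor-like polarizable continuum model of acetonitrile proved 30.1 kcal/mol too low.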